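`O=C(C(F)(F)F)[C:4]1=[C:6](C(F)(F)F)[C@H:7]2CC[C@@H:5]1[C:3]2=[O:1]>>[O+:1]#[C-:3].O=C(C(F)(F)F)[C:4]1=[CH:5]CC[CH:7]=[C:6]1C(F)(F)F`

`Fc1cccc([C:4]2=[C:6](C(F)(F)F)[C@@H:7]3CC[C@H:5]2[C:3]3=[O:1])c1>>[O+:1]#[C-:3].Fc1cccc([C:4]2=[CH:5]CC[CH:7]=[C:6]2C(F)(F)F)c1`

The two reactions shown share their class: either one, taken from left to right as drawn, is a cheletropic loss of carbon monoxide from a cyclic ketone to a diene.

Both reactions share one frame: a single bridged cyclic ketone stands on the left-hand side, and two molecules stand on the right-hand side. In that ketone the carbonyl carbon C3, double-bonded to O1, spans the ring carbons C5 and C7. C5 is bonded to C4, C7 is bonded to C6, a double bond joins C4 to C6, and C6 carries a trifluoromethyl group. On the right-hand side stand carbon monoxide, made up of C3 and O1, and the diene, whose ring has six carbon atoms. Two bonds of the left-hand side are gone on the right: C5-C3 and C7-C3 break. C5-C4 rises to a double bond, C6-C7 rises to a double bond, and C4-C6 drops to a single bond. C3-O1 is drawn as a triple bond on the right-hand side, with a formal positive charge on O1 and a formal negative charge on C3. The one group that is changed stands on C4: a trifluoroacetyl group, attached through its carbonyl carbon, in the trifluoroacetyl member, and a 3-fluorophenyl group, attached through a ring carbon, in the 3-fluorophenyl member. On the left-hand side it sits on an atom whose bonds change, at one end of the C4-C6 double bond and next to C5. On the right-hand side it sits on C4 as an inner carbon of the diene, within the C5-C4 double bond.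

A reaction energy is, for both members, the difference between the separate, relaxed molecules of the two sides, left-hand side subtracted from right-hand side; structures are not part of the comparison: reactants and products are those optimised at B3LYP-D3(BJ)/def2-SVP for both levels; neither the kind of energy nor the medium changes: each number is an electronic reaction energy in the gas phase; two reaction energies within 1.0 kcal/mol of each other are too close to call; otherwise the more negative one is named as the lower. At B3LYP/def2-SVP, 5.2 kcal/mol is computed as the reaction energy of the trifluoroacetyl member, 8.4 kcal/mol as that of the 3-fluorophenyl member: a difference of 3.2 kcal/mol, and the trifluoroacetyl member lies lower. At B3LYP-D3(BJ)/def2-SVP the reaction energy of the trifluoroacetyl member is 9.5 kcal/mol and that of the 3-fluorophenyl member 12.6 kcal/mol; the difference comes to 3.1 kcal/mol, and the lower value belongs to the trifluoroacetyl member. The difference, the 3-fluorophenyl member's reaction energy less the trifluoroacetyl member's, is itself a reaction energy: that of a formal exchange, the 3-fluorophenyl member's reaction run forwards and the trifluoroacetyl member's run backwards. From B3LYP/def2-SVP to B3LYP-D3(BJ)/def2-SVP, +4.3 kcal/mol is the shift of the trifluoroacetyl member's reaction energy and +4.2 kcal/mol that of the 3-fluorophenyl member's; the difference reads +3.2 kcal/mol at B3LYP/def2-SVP and +3.1 kcal/mol at B3LYP-D3(BJ)/def2-SVP and so changes by 0.1 kcal/mol. From 264 reactions of this class 320 pairs were formed and counted: this change of level shifts a reaction energy by 3.9 kcal/mol and the difference within a pair by 0.2 kcal/mol, median sizes; in eight pairs out of ten the difference changes by at most 0.4 kcal/mol; for the 192 pairs that can be ranked at B3LYP/def2-SVP, the ranking at B3LYP-D3(BJ)/def2-SVP is the same in 178, reversed in none and too close to call in 14; this pair was itself counted. On a further pair from this class, the difference at B3LYP/def2-SVP serves as the estimate at B3LYP-D3(BJ)/def2-SVP, to within 0.4 kcal/mol eight times out of ten; the lower member stays the lower in 178 of 192 pairs that can be ranked; for a single reaction energy the median shift is 3.9 kcal/mol, two times the difference's 0.2 kcal/mol or more; the counts compare one setting with the other and give no verdict on either level. Carried over unchanged, this pair's difference would be off by 0.1 kcal/mol, within the 0.4 kcal/mol allowed; the trifluoroacetyl member stays the lower member, at B3LYP/def2-SVP and at B3LYP-D3(BJ)/def2-SVP.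

How often such an estimate holds was counted on some computed cases of the class; for further cases it may hold less often.

The reaction energies are better taken from ωB97M-V/def2-TZVP, which on the same geometries gives +4.9 kcal/mol for the trifluoroacetyl member and +8.1 kcal/mol for the 3-fluorophenyl member.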